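Notes to self, azide plus bromoalkyne. Start at the reactant end, with every bond still as drawn. One partner is `Fc1ccc([N:6]=[N+:1]=[N-:2])cc1`: a chain of three nitrogens, where N6 carries the fluorophenyl ring, N1 sits in the middle with the formal positive charge, and N2 is the terminal atom with the formal negative charge. The other partner is `C[C:9]#[C:7]Br`: a triple bond between C9 and C7, with the methyl group on C9 and the bromine on C7. The product is `C[c:9]1[n:6](-c2ccc(F)cc2)[n:1][n:2][c:7]1Br`, a five-membered ring made of three nitrogens and two carbons.

Reading the drawings against each other: N6-C9 forms and N2-C7 forms, so the aryl-bearing nitrogen ends up next to the methyl carbon and the terminal nitrogen next to the bromine carbon. The bond C9-C7 is a triple bond at the start and part of the ring at the end. No atom leaves; everything in the two partners is still there in the ring.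

Questions to carry along the path. Where do the four reacting atoms stand at the start of the stretch in which the bonds change, and what is the energy there? Where on that stretch does the transition state lie, and how high is it? How do the two new bonds compare at that point? Does the path have one stage or several? And where are the atoms once the top lies behind?

Conventions, so I do not mix things up afterwards: the level is B3LYP-D3(BJ)/def2-SVP in the gas phase and the energies are given in electronic energy, unless something else is named; a barrier is counted from the complex of the two partners. Also, bond orders are Wiberg bond orders in the IAO basis.

Now the walk. Look at the two gaps between nitrogen and carbon, one at each end of the azide: at 2% of the stretch of the path in which the bonds change the electronic energy at B3LYP-D3(BJ)/def2-SVP in the gas phase is 16.5 kcal/mol above the complex of the two partners, with N6-C9 at 2.51 Å (bond order 0.07), N2-C7 at 2.49 Å (0.07).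

Next thing to locate is the top. In the calculation, the transition state comes at 27% of the stretch of the path in which the bonds change. As for its character, judged by how far the bond changes have come, the transition state is early. For the height, the path's own level has a barrier of 22.6 kcal/mol in electronic energy above the complex of the two partners at B3LYP-D3(BJ)/def2-SVP in the gas phase. A single point on the same geometry yields a barrier of 26.3 kcal/mol in electronic energy above the complex of the two partners at ωB97M-V/def2-TZVP//B3LYP-D3(BJ)/def2-SVP in the gas phase.

Which of the two new bonds has come further at the top? The computed bond orders say that N2-C7 and N6-C9 are about equally far along at the transition state. On the question of stages, the path runs in one stage.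

Past the top, keep watching the same two distances and check the energy against the complex: at 73% of the stretch of the path in which the bonds change the electronic energy at B3LYP-D3(BJ)/def2-SVP in the gas phase is 12.8 kcal/mol below the complex of the two partners, with N6-C9 at 1.83 Å (bond order 0.80), N2-C7 at 1.53 Å (1.02).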